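`[CH2:7]=[N+:1]=[N-:9].C/[CH:4]=[CH:6]/C>>C[C@H:4]1[CH2:7][N:1]=[N:9][C@@H:6]1C` and `[CH2:7]=[N+:1]=[N-:9].C/[CH:4]=[CH:6]/[N+](=O)[O-]>>C[C@@H:4]1[CH2:7][N:1]=[N:9][C@H:6]1[N+](=O)[O-]`. Taken from left to right as drawn, the one reaction is a 1,3-dipolar cycloaddition of a diazo compound to an alkene and so is the other.

The single change between the structures is one group: the methyl member carries a methyl group where the nitro member carries a nitro group. In each reaction, the left-hand side holds two molecules: the diazo compound, a chain of C7, N1 and N9, and an alkene with the double bond C4-C6. The right-hand side holds one molecule, a five-membered ring of C4, C7, N1, N9 and C6. For both members, the ring has two bonds that the left-hand side lacks: C7-C4 forms and N9-C6 forms. The double bond C7-N1 drops to a single bond, and the double bond C4-C6 drops to a single bond. The formal charges on N1 and N9 are gone. The changed group stands directly on C6, an atom whose bonds change: an alkene carbon on the left-hand side, and on the right-hand side a ring carbon bonded to N9 and C4.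

Lower means further towards the negative; at 1.0 kcal/mol or less apart, two reaction energies are too close to call; reactants and products keep the structures optimised at B3LYP-D3(BJ)/def2-SVP, where their harmonic frequencies are computed as well; only the kind of energy changes; level and medium stay B3LYP-D3(BJ)/def2-SVP and the gas phase; one definition serves both members: right-hand side less left-hand side, taken between the separate, relaxed molecules of the two sides; free energy is meant at 298.15 K, with each molecule as an ideal gas at 1 atm; both reactions join two molecules into one; the entropy lost with the free motion of two molecules enters only the free energy, with a plus sign. The reaction energies in electronic energy are -33.0 kcal/mol (the methyl member) and -29.8 kcal/mol (the nitro member): the methyl member is lower in reaction energy by 3.2 kcal/mol. In free energy the methyl member shows a reaction energy of -15.2 kcal/mol, the nitro member one of -11.9 kcal/mol: the methyl member is lower in reaction energy by 3.3 kcal/mol. The difference, the nitro member's reaction energy less the methyl member's, is itself a reaction energy: that of a formal exchange, the nitro member's reaction run forwards and the methyl member's run backwards. From electronic energy to free energy, +17.8 kcal/mol is the shift of the methyl member's reaction energy and +17.9 kcal/mol that of the nitro member's; with its sign, the difference is +3.2 kcal/mol before and +3.3 kcal/mol after the change, 0.1 kcal/mol apart. Within the class (132 counted pairs from 150 reactions), a reaction energy shifts by 17.9 kcal/mol in the median, a difference by 0.4 kcal/mol (sizes only); eight in ten differences change by 0.8 kcal/mol at most; 92 pairs can be ranked in electronic energy, and in free energy the ranking is unchanged in 81, reversed in none and lost, as too close, in 11; this pair was itself counted. If a further pair from the class is to be judged, the difference in free energy can be put equal to the one in electronic energy, a rule that is off by 0.8 kcal/mol or less eight times out of ten; of the 92 ranked pairs the ranking survives in 81; single reaction energies are shifted at least twice as much, 17.9 kcal/mol against 0.4 kcal/mol in the median; the counts compare one setting with the other and give no verdict on the harmonic treatment. This pair: a change of 0.1 kcal/mol in the difference, within the 0.8 kcal/mol that covers eight pairs in ten; and the methyl member keeps the lower reaction energy from electronic energy to free energy.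

How often such an estimate holds was counted on some computed cases of the class; for further cases it may hold less often.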